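Student: When somebody quotes the barrier of this cycloaddition, which number is meant?

Let us begin with the structures. In `CC(=O)[N-:3][N+:5](C)=[CH2:7]` the nitrogen N3 bears the formal negative charge and an acetyl group. Its neighbour N5 bears the positive charge and a methyl group, and it is doubly bonded to the methylene carbon C7. In `C=CC[CH:4]=[CH2:9]` the reacting double bond is C4-C9. C9 is a terminal methylene end, and C4 bears an allyl group, whose own double bond takes no part. C7-C4 forms and N3-C9 forms, so a ring closes, and the product `C=CC[C@H:4]1[CH2:7][N:5](C)[N:3](C(C)=O)[CH2:9]1` holds a saturated ring of five atoms. The transition state has the exo shape.

The forecaster reasoned that the acetyl group stabilises the dipole and that disturbing this delocalisation would cost energy. It thought that the plain alkene would offer no strong pairing to pull the barrier down. It expected a barrier in the middle of the range for such additions. For the reaction energy the forecaster argued that two pi bonds turning into two sigma bonds should release much energy. It expected the lost conjugation with the acetyl group and a weak bond between the two nitrogens to take back part of that gain.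

Now a convention is needed: energies are given in electronic energy at ωB97M-V/def2-TZVP//B3LYP-D3(BJ)/def2-SVP in the gas phase, unless something else is named, and a barrier is counted from the separated molecules. On that footing the saddle point has a barrier in electronic energy above the separated molecules at ωB97M-V/def2-TZVP//B3LYP-D3(BJ)/def2-SVP in the gas phase that comes to 13.0 kcal/mol. The blind forecast of 17.5 kcal/mol for the barrier in electronic energy above the separated molecules at ωB97M-V/def2-TZVP//B3LYP-D3(BJ)/def2-SVP in the gas phase lies 4.5 kcal/mol over the calculated value. As for the energy of the ring closure, the blind forecast of -31.0 kcal/mol for the reaction energy in electronic energy between the separate, relaxed molecules of the two sides at ωB97M-V/def2-TZVP//B3LYP-D3(BJ)/def2-SVP in the gas phase lies 18.8 kcal/mol over the calculated value.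

From here we walk through the kinds of energy. With the vibrations added, going from electronic energy to electronic energy with zero-point energy at B3LYP-D3(BJ)/def2-SVP in the gas phase raises the barrier, counted from the separated molecules, by 1.3 kcal/mol. One step on, going from electronic energy to enthalpy at B3LYP-D3(BJ)/def2-SVP in the gas phase moves the barrier, counted from the separated molecules, by 0.7 kcal/mol, which counts as about the same. Next, going from electronic energy to free energy (harmonic, 1 atm) at B3LYP-D3(BJ)/def2-SVP in the gas phase raises the barrier, counted from the separated molecules, by 13.6 kcal/mol. With the other handling of the soft vibrations, going from electronic energy to free energy (low modes after Grimme, 1 atm) at B3LYP-D3(BJ)/def2-SVP in the gas phase raises the barrier, counted from the separated molecules, by 14.2 kcal/mol. The standard state of a free energy for dissolved species is a fixed concentration of one mole per litre for each species, in place of a fixed gas pressure. In that standard state the calculation arrives at a barrier in free energy (harmonic, 1 M) above the separated molecules at ωB97M-V/def2-TZVP//B3LYP-D3(BJ)/def2-SVP in the gas phase that comes to 24.7 kcal/mol.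

The remaining question is where the count starts. The two partners form a complex on the way to the saddle point, and from it one finds a barrier in electronic energy above the complex of the two partners at ωB97M-V/def2-TZVP//B3LYP-D3(BJ)/def2-SVP in the gas phase that comes to 12.7 kcal/mol.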